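The bonds to be made and broken are those between the labelled atoms of `C[N:2](C)[C:4](C)(C)[NH:7][CH3:6]>>C[C:4](C)=[NH:7].C[N:2](C)[CH3:6]`. What changes in this step is this: a carbon-nitrogen bond forms, two carbon-nitrogen bonds break and a carbon-nitrogen single bond becomes a double bond; the class of this step holds steps that start from one molecule, taken from a public data set and computed anew, that share one pattern of such changes with it. In the steps of one class the same bonds change and the same ones share an atom; the members have at most 10 non-hydrogen atoms. The reactant is an open-chain diamine whose central carbon, C4, carries four single bonds: two to methyl groups, one to N2 and one to N7. N2 is a tertiary amine nitrogen: besides C4 it bears two methyl groups. N7 is a secondary amine nitrogen: besides C4 it bears one hydrogen and the methyl carbon C6. No atom carries a formal charge, and the reactant has no multiple bond as drawn. The methyl carbon C6 changes nitrogen: C6-N7 breaks and C6-N2 forms. In the same step N2-C4 breaks, and C4-N7 rises to a double bond. At the saddle point the reacting atoms N2, C4, N7 and C6 form a ring of four atoms. Two molecules result: `C[C:4](C)=[NH:7]`, an imine, whose new double bond C4-N7 joins a carbon bearing two methyl groups to a nitrogen bearing one hydrogen, and `C[N:2](C)[CH3:6]`, trimethylamine, in which N2 now bears three methyl groups, C6 among them. Counted from the minimum at the reactant end of the path: electronic energies, gas phase, geometries from B3LYP-D3(BJ)/def2-SVP throughout. 86.3 kcal/mol at B3LYP-D3(BJ)/def2-SVP, 87.7 kcal/mol at ωB97M-V/def2-TZVP: this step's barrier moves by +1.4 kcal/mol between the two. The 162 steps of its class computed alike show +0.1 kcal/mol in the median for that change, eight of ten between -2.4 kcal/mol and +4.5 kcal/mol: this step lies inside that span. The class's median move is small, +0.1 kcal/mol, so it is the allowance that counts; the barrier at ωB97M-V/def2-TZVP of a next step computed alike is estimated by its barrier at B3LYP-D3(BJ)/def2-SVP with the class's median added, give or take 4.4 kcal/mol: of the steps counted, eight of ten or more bear that out. This step's own barriers, 86.3 kcal/mol at B3LYP-D3(BJ)/def2-SVP and 87.7 kcal/mol at ωB97M-V/def2-TZVP, differ by 1.4 kcal/mol; the class's median added gives a sum of 86.4 kcal/mol, 1.3 kcal/mol away: within the allowance. This step is itself among the 162 steps counted.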